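Faced with two structures, the forecaster thought at once of their ends: which end of one molecule should meet which end of the other?

The reaction as drawn is `CC[N+:2](=[CH2:9])[O-:1].C[C:7]#[C:5]c1ccccn1>>CC[N:2]1[CH2:9][C:7](C)=[C:5](c2ccccn2)[O:1]1`. As drawn, from left to right, this step is a 1,3-dipolar cycloaddition of a nitrone to an alkyne. Partner A is `[CH2:9]=[N+:2]([O-:1])CC`, which bears O1, N2 and C9, and partner B is `C[C:7]#[C:5]c1ccccn1`, which bears C5 and C7.

What can the drawing itself settle? Two bonds form, C9-C7 and O1-C5, and a ring of five atoms closes through N2. C9 carries two hydrogens, and the ethyl group stands on N2. C5 bears the pyridine ring and C7 bears the methyl group.

How would the two new bonds share the work? The forecaster reasoned that the open carbon C9 would reach the methyl carbon C7. It reasoned that O1 would go to C5 since charge could spread from there into the pyridyl ring, but that reason is mistaken: attack by the oxygen at C5 would build negative charge on C7, which does not bear the ring. It expected O1-C5 to be somewhat further along than C9-C7. Both lengths should still exceed those of full bonds.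

What would the saddle point look like as a whole? The forecaster judged that the transition state would be central, with the alkyne only partly bent.

And the height of the barrier? The forecaster argued that the alkyne would be only mildly activated. It thought the ethyl group on nitrogen would add a little to the cost. It assumed that the complex of the two partners would lose entropy on the way to the ordered arrangement at the saddle point. From these points the forecaster inferred a figure for the free-energy barrier.

Now the calculation, and first the new bonds at the saddle point. The optimised structure has C9-C7 at 2.07 Å at the transition state. The forecast of 2.25 Å for C9-C7 came out 0.18 Å too long. At the oxygen end the same structure has O1-C5 at 2.27 Å. The forecast of 2.12 Å for O1-C5 came out 0.15 Å too short, which counts as a hit. In the finished ring the two bonds come to C9-C7 at 1.51 Å at the product end of the path and O1-C5 at 1.37 Å.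

The next question concerns the electrons in these bonds. The charges are IAO charges and the bond orders are of Wiberg's kind, in the IAO basis, at B3LYP-D3(BJ)/def2-SVP. How far has each bond come at the saddle point? The two forming bonds carry a bond order of 0.41 for C9-C7 at the transition state and a bond order of 0.24 for O1-C5. Among the old bonds of the partners stand a bond order of 1.35 for C9-N2, a bond order of 2.37 for C7-C5 and a bond order of 1.27 for N2-O1. C9-C7 has made 40% of its change in bond order, and O1-C5 has made 23% of its change in bond order. The blind forecast that O1-C5 would be further along than C9-C7 does not hold. The two forming bonds have made 31% of their change in bond order on average. The blind forecast that the transition state would be central does not hold: the transition state is early. Along the path the bonds change in one stage, and along the path O1-C5 lags behind C9-C7.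

Which pairing of frontier orbitals lies closer? The gap from the HOMO of partner B to the LUMO of partner A at B3LYP-D3(BJ)/def2-SVP, 5.8 eV, is larger than the gap from the HOMO of partner A to the LUMO of partner B at B3LYP-D3(BJ)/def2-SVP, 4.9 eV.

What does it cost to distort the partners into this arrangement? Here the level is ωB97M-V/def2-TZVP//B3LYP-D3(BJ)/def2-SVP in the gas phase, energies are told in free energy (low modes after Grimme, 1 M) and a barrier is measured from the complex of the two partners, save where something else is named. The electronic distortion energy of partner A at B3LYP-D3(BJ)/def2-SVP in the gas phase, 12.9 kcal/mol, is larger than that of partner B, 11.4 kcal/mol. The 12.9 kcal/mol of electronic energy to distort partner A, the 11.4 kcal/mol of electronic energy to distort partner B and the electronic interaction energy of -16.8 kcal/mol between them add up to the barrier of 7.5 kcal/mol in electronic energy above the separated molecules at B3LYP-D3(BJ)/def2-SVP in the gas phase.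

What remains is the energy of the step itself. The step as a whole carries a -37.4 kcal/mol reaction energy between the minima at the two ends of the path, in free energy (low modes after Grimme, 1 M) at ωB97M-V/def2-TZVP//B3LYP-D3(BJ)/def2-SVP in the gas phase. For the climb from the complex the calculation gives a barrier that comes to 20.8 kcal/mol above the complex of the two partners, in free energy (low modes after Grimme, 1 M) at ωB97M-V/def2-TZVP//B3LYP-D3(BJ)/def2-SVP in the gas phase. The blind forecast of 22.0 kcal/mol for the barrier in free energy (low modes after Grimme, 1 M) above the complex of the two partners at ωB97M-V/def2-TZVP//B3LYP-D3(BJ)/def2-SVP in the gas phase came out 1.2 kcal/mol too high, which counts as a hit.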